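Which groups stand on the atoms that will react? The azide `CC[N:4]=[N+:8]=[N-:5]` is a chain of three nitrogens. N4 carries an ethyl group, N8 sits in the middle with a formal positive charge, and N5 at the far end carries a formal negative charge and no group at all. The alkyne `C[C:7]#[C:3]c1cccnc1` has its triple bond between C3 and C7. C3 bears a pyridine ring, attached through a ring carbon that is not next to the ring nitrogen, and C7 bears a methyl group. Neither molecule has two like ends.

Which bonds can form, then? Two orientations are open, and each makes two new bonds to the same pair of alkyne carbons. Path 2 joins N4 to C3 and N5 to C7: `CC[N:4]=[N+:8]=[N-:5].C[C:7]#[C:3]c1cccnc1>>CC[n:4]1[n:8][n:5][c:7](C)[c:3]1-c1cccnc1`. Its product is `CC[n:4]1[n:8][n:5][c:7](C)[c:3]1-c1cccnc1`, where the ethyl group on N4 stands beside the pyridine ring on C3. Path 1 joins N4 to C7 and N5 to C3: `CC[N:4]=[N+:8]=[N-:5].C[C:7]#[C:3]c1cccnc1>>CC[n:4]1[n:8][n:5][c:3](-c2cccnc2)[c:7]1C`. Its product is `CC[n:4]1[n:8][n:5][c:3](-c2cccnc2)[c:7]1C`, where the ethyl group on N4 stands beside the methyl group on C7. In either product the three nitrogens and the two alkyne carbons make one ring of five atoms. The triple bond C3-C7 becomes a bond of that ring, and N4-N8 and N8-N5 become ring bonds too.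

What might be read from the structures about the choice? The forecaster mistook N5 for the nucleophilic end of the azide and N4 for the electrophilic end, when in fact the substituted N4 is the nucleophilic end and N5 the electrophilic one. It reasoned that the pyridine ring would polarize the triple bond and leave C3 the electrophilic carbon, which is probably mistaken, as that role more likely falls to the far carbon, C7. The forecaster judged that the methyl group would leave C7 relatively rich in electrons, which is probably mistaken too, as a methyl group tends to push π electrons towards the other alkyne carbon, here C3. From these premises the forecaster judged that N5 on C3 with N4 on C7 would be the matched pairing of path 1 and that path 2 would be mismatched. The forecaster thought that in path 2 the ethyl group on N4 would collide with the ring on C3 and twist it out of conjugation. It expected that in path 1 the ethyl group would sit beside the small methyl group and that the pyridine ring would stay coplanar with the forming ring. The forecaster expected that both factors would reinforce each other and that path 1 would have the lower barrier by a gap it could estimate.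

What follows is electronic energy at ωB97M-V/def2-TZVP on geometries from B3LYP-D3(BJ)/def2-SVP in the gas phase wherever nothing else is named, with each barrier counted from the separated molecules. The blind forecast that path 1 would have the lower barrier does not hold: the barrier in electronic energy above the separated molecules at ωB97M-V/def2-TZVP//B3LYP-D3(BJ)/def2-SVP in the gas phase on path 1, 20.9 kcal/mol, is higher than that on path 2, 19.7 kcal/mol. As for the size of the gap, the blind forecast of 1.5 kcal/mol for the gap by which path 1 would lie below the other, both barriers taken in electronic energy above the separated molecules at ωB97M-V/def2-TZVP//B3LYP-D3(BJ)/def2-SVP in the gas phase, came out 2.7 kcal/mol too large.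

How do the two saddle points stand against each other? In the calculation, the barrier in electronic energy above the separated molecules at ωB97M-V/def2-TZVP//B3LYP-D3(BJ)/def2-SVP in the gas phase of path 1 lies 1.2 kcal/mol above that of path 2. Path 2 is favoured over path 1, of the paths computed.

What do the transition states look like? By bond order is meant the Wiberg bond order in the IAO basis, at B3LYP-D3(BJ)/def2-SVP. At each of them the reacting atoms N4, N8, N5, C3 and C7 form a ring of five atoms. On the first of the two, N4-C3 has made 21% of its change in bond order at the transition state of path 2, and N5-C7 has made 23% of its change in bond order. N5-C7 and N4-C3 are about equally far along at the transition state of path 2. The other pairing shows this: N4-C7 has made 21% of its change in bond order at the transition state of path 1, and N5-C3 has made 21% of its change in bond order. N4-C7 and N5-C3 are about equally far along at the transition state of path 1. On the position along the path, the transition state is early in both paths. Set beside each other, the two paths are about the same in the mean share of their change in bond order that the two forming bonds have made and the synchronicity, all at the transition state.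

And the products at the end of the fork? The reaction energy in electronic energy between the separate, relaxed molecules of the two sides at ωB97M-V/def2-TZVP//B3LYP-D3(BJ)/def2-SVP in the gas phase on path 1, -74.6 kcal/mol, is lower than that on path 2, -72.9 kcal/mol.

A second reading of the two saddle points comes from the functional used for the geometries: the barrier in electronic energy above the separated molecules at B3LYP-D3(BJ)/def2-SVP in the gas phase on path 1, 15.4 kcal/mol, is higher than that on path 2, 14.3 kcal/mol.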